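The forecaster had one drawing to think about: `C(CC[N:9](Cc1c(nn(-c2ccc(cc2)F)c1C)-c1ccccc1)CCN1CCN(C)CC1)[CH2:5][Br:2]>>c1cccc(-c2c(c(n(-c3ccc(F)cc3)n2)C)C[N+:9]2(CCN3CCN(CC3)C)[CH2:5]CCC2)c1.[Br-:2]`. Read left to right, the step is a cyclisation in which an amine expels bromide from its own chain. The forecaster reasoned that the step should be demanding in the gas phase because a neutral molecule would have to separate charge into an ammonium centre and a bromide ion. It thought that the gas phase would offer nothing to stabilise those developing ions.

What should ease the step? The forecaster reasoned that the tether would help because the reacting ends would sit close together. It judged that only a few chain rotors would freeze. It also expected C5 to be open to attack as an unhindered primary carbon. The forecaster thought that the large, polarisable groups on N9 could stabilise the emerging charge. The departing bromide might find weak contacts with nearby hydrogens, and these effects should lower the barrier somewhat.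

What should the two changing bonds look like at the saddle point? The forecaster expected C5-Br2 to be strongly stretched there. It expected N9-C5 to be clearly formed at that point and longer than in the product.

How large is the barrier? For the calculation, barriers count from the reactant-side minimum, as gas-phase free energy (low modes treated after Grimme, 1 atm and 298 K). Both energies and geometries stem from OrbMol v2 (a neural network potential). The climb comes out as a 23.6 kcal/mol barrier. The blind guess of 22.0 kcal/mol for the barrier proved 1.6 kcal/mol too low. The two sides of the step differ by a reaction energy of 3.0 kcal/mol between the minima at either end, with the products together as an ion pair. The path started from one initial conformer.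

What does the new bond look like? The Wiberg bond orders come from GFN2-xTB. The saddle point carries an N9-C5 bond order of 0.30 in the transition state. The computed structures show N9-C5 of length 1.52 Å at the end of the path and an N9-C5 distance of 2.11 Å at the transition state. The forecast of 2.05 Å for N9-C5 ended up 0.06 Å too short.

What remains of the bond to bromide? The saddle point carries a C5-Br2 bond order of 0.57. The optimised structures have C5-Br2 at 1.96 Å in the path's first minimum and a C5-Br2 distance of 2.48 Å at the saddle point. The guess of 2.55 Å for C5-Br2 was 0.07 Å too long. The potential was built to copy ωB97M-V with def2-TZVPD. The uphill reaction energy belongs to the gas phase. A polar solvent stabilises the ammonium and bromide ions, and there such a ring closure runs downhill.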